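Which groups sit on the reacting atoms of `CC(C)C=[C:1]=[O:7].O=[C:4]=[CH:8]C(F)(F)F>>CC(C)/C=[C:1]1/[O:7][C:4](=O)[C@@H:8]1C(F)(F)F`? C8 carries the trifluoromethyl group and one hydrogen, and it is double-bonded to C4, the central carbon of its ketene. C1 is the central carbon of the other ketene and is double-bonded to O7, and the carbon next to C1 carries an isopropyl group. Reading both sides of the arrow, C8-C1 forms and C4-O7 forms, while C8-C4 drops to a single bond and C1-O7 drops to a single bond. The product holds a four-membered ring. The step drawn here, read from left to right, is a [2+2] cycloaddition of two ketenes to a 4-alkylidene beta-lactone (the diketene type).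

What has to be known next? Two things: the height of the barrier and the reaction energy. The forecaster pictured C8 attacking C1 and O7 then swinging onto C4 in a single transition state. The forecaster argued that the trifluoromethyl group would make C8 a weaker nucleophile, which would raise the cost of that attack. It reasoned that the same group would make C4 very electrophilic and that ring closure would be easy. It expected a barrier somewhat below that of a pure hydrocarbon ketene dimerisation. The forecaster reasoned that two new sigma bonds would replace two pi bonds and that the four-membered lactone and a supposed loss of cumulene stabilisation would count against them, but it was mistaken on that last point: a ketene's cumulated double bonds are a high-energy feature whose loss favours dimerisation. It expected a step clearly downhill but not dramatically so.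

Before any figure, what does a barrier here refer to? The level is ωB97M-V/def2-TZVP//B3LYP-D3(BJ)/def2-SVP in the gas phase and the energies are given in electronic energy, unless something else is named; a barrier is counted from the separated molecules. The calculation arrives at a 31.3 kcal/mol barrier in electronic energy above the separated molecules at ωB97M-V/def2-TZVP//B3LYP-D3(BJ)/def2-SVP in the gas phase. The blind forecast of 24.0 kcal/mol for the barrier in electronic energy above the separated molecules at ωB97M-V/def2-TZVP//B3LYP-D3(BJ)/def2-SVP in the gas phase came out 7.3 kcal/mol too low.

Is that figure the whole answer? Zero-point energy brings a 32.4 kcal/mol barrier in electronic energy with zero-point energy above the separated molecules at ωB97M-V/def2-TZVP//B3LYP-D3(BJ)/def2-SVP in the gas phase. Enthalpy comes next, with a 31.8 kcal/mol barrier in enthalpy above the separated molecules at ωB97M-V/def2-TZVP//B3LYP-D3(BJ)/def2-SVP in the gas phase. The free energy of activation is the gap in Gibbs energy between the saddle point and the reactants, the quantity that enters the rate constant in transition-state theory. The calculation yields a 45.8 kcal/mol barrier in free energy (harmonic, 1 atm) above the separated molecules at ωB97M-V/def2-TZVP//B3LYP-D3(BJ)/def2-SVP in the gas phase. Does the treatment of the low modes matter? That choice brings a 46.3 kcal/mol barrier in free energy (low modes after Grimme, 1 atm) above the separated molecules at ωB97M-V/def2-TZVP//B3LYP-D3(BJ)/def2-SVP in the gas phase. And the standard state? That choice brings a 44.0 kcal/mol barrier in free energy (harmonic, 1 M) above the separated molecules at ωB97M-V/def2-TZVP//B3LYP-D3(BJ)/def2-SVP in the gas phase. With both choices made, the figure is a 44.4 kcal/mol barrier in free energy (low modes after Grimme, 1 M) above the separated molecules at ωB97M-V/def2-TZVP//B3LYP-D3(BJ)/def2-SVP in the gas phase.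

How much depends on the method, with the structures held fixed? On the geometries optimised at B3LYP-D3(BJ)/def2-SVP, the saddle point's and those of the minima on both sides, the barrier in electronic energy above the separated molecules in the gas phase comes to 26.0 kcal/mol at B3LYP-D3(BJ)/def2-SVP, 30.4 kcal/mol at B3LYP/6-31G(d), 26.8 kcal/mol at PBE0-D3(BJ)/def2-TZVP, 28.4 kcal/mol at ωB97X-D/def2-SVP and 31.3 kcal/mol at ωB97M-V/def2-TZVP. Each can be set against the level of the geometries. Set against B3LYP-D3(BJ)/def2-SVP, B3LYP/6-31G(d)//B3LYP-D3(BJ)/def2-SVP raises the barrier, counted from the separated molecules, by 4.4 kcal/mol, both in electronic energy in the gas phase. A second comparison follows: set against B3LYP-D3(BJ)/def2-SVP, ωB97X-D/def2-SVP//B3LYP-D3(BJ)/def2-SVP raises the barrier, counted from the separated molecules, by 2.4 kcal/mol, both in electronic energy in the gas phase. A third remains: set against B3LYP-D3(BJ)/def2-SVP, PBE0-D3(BJ)/def2-TZVP//B3LYP-D3(BJ)/def2-SVP moves the barrier, counted from the separated molecules, by 0.9 kcal/mol, which counts as about the same, both in electronic energy in the gas phase.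

What does a surrounding continuum do? Going from the gas phase to a conductor-like polarizable continuum model of acetonitrile at B3LYP-D3(BJ)/def2-SVP, in electronic energy, lowers the barrier, counted from the separated molecules, by 5.2 kcal/mol. The second model of that medium answers likewise: going from the gas phase to the SMD (solvation model based on density) continuum model of acetonitrile at B3LYP-D3(BJ)/def2-SVP, in electronic energy, lowers the barrier, counted from the separated molecules, by 5.1 kcal/mol. A different medium comes next. Going from the gas phase to a conductor-like polarizable continuum model of toluene at B3LYP-D3(BJ)/def2-SVP, in electronic energy, lowers the barrier, counted from the separated molecules, by 2.6 kcal/mol. Its second model completes the set: going from the gas phase to the SMD (solvation model based on density) continuum model of toluene at B3LYP-D3(BJ)/def2-SVP, in electronic energy, lowers the barrier, counted from the separated molecules, by 1.4 kcal/mol.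

Where does the step lead? The path has a reaction energy of -25.2 kcal/mol in electronic energy between the minima at the two ends of the path at ωB97M-V/def2-TZVP//B3LYP-D3(BJ)/def2-SVP in the gas phase. It also has a reaction energy of -23.9 kcal/mol in electronic energy between the minima at the two ends of the path at B3LYP-D3(BJ)/def2-SVP in the gas phase. The two sides have a reaction energy of -28.8 kcal/mol in electronic energy between the separate, relaxed molecules of the two sides at ωB97M-V/def2-TZVP//B3LYP-D3(BJ)/def2-SVP in the gas phase. The blind forecast of -20.0 kcal/mol for the reaction energy in electronic energy between the separate, relaxed molecules of the two sides at ωB97M-V/def2-TZVP//B3LYP-D3(BJ)/def2-SVP in the gas phase came out 8.8 kcal/mol too high.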